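How high is the climb when these two molecules join into a ring, and what does the top of it look like?

Start with the drawing: `CC[C:3]#[N+:1][S-:7].CC(C)(C)[C:9]#[CH:8]>>CC[c:3]1[n:1][s:7][c:9](C(C)(C)C)[cH:8]1`. In the first molecule, C3 carries an ethyl group and is triple-bonded to N1. N1 bears a formal plus charge and carries S7, which bears a formal minus charge. In the second molecule, C9 carries a tert-butyl group, while C8 is the terminal carbon with its hydrogen. Partner A is `CC[C:3]#[N+:1][S-:7]`, which bears N1, C3 and S7, and partner B is `[CH:8]#[C:9]C(C)(C)C`, which bears C8 and C9. As drawn, from left to right, this step is a 1,3-dipolar cycloaddition of a nitrile sulfide to an alkyne. The new bonds that must form are C3-C8 and S7-C9. The product is a five-membered ring.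

Before any numbers, here is what a forecaster expected from the structures. The forecaster reasoned that partner A would be a high-energy, short-lived dipole with a small frontier-orbital gap. Such a dipole should add readily to the alkyne. The carbon end at C3 should be the harder, more compact end, and it should pair with the open terminal carbon C8 at a product-like distance. The forecaster reasoned that the long, soft bonds of S7 would keep S7-C9 extended. The tert-butyl group on C9 should discourage close approach there as well. The forecaster concluded that C3-C8 would be further along than S7-C9.

Now the top of the climb. Along the path the bonds change in one stage. The optimised saddle point has C3-C8 at 2.22 Å and S7-C9 at 3.01 Å at the transition state. The forecast of 2.20 Å for C3-C8 came out 0.02 Å too short, which counts as a hit. For the sulfur contact, the forecast of 2.55 Å for S7-C9 came out 0.46 Å too short. For scale, the path reaches a C3-C8 distance of 1.44 Å at the product end of the path and an S7-C9 distance of 1.74 Å.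

How far has each bond come? The charges are IAO charges and the bond orders are of Wiberg's kind, in the IAO basis, at B3LYP-D3(BJ)/def2-SVP. The saddle point carries a C3-C8 bond order of 0.25 at the transition state and an S7-C9 bond order of 0.17. Inside the two partners, the same structure has a C3-N1 bond order of 2.22 and a C8-C9 bond order of 2.63. C3-C8 has made 20% of its change in bond order, and S7-C9 has made 15% of its change in bond order. The structure has a synchronicity of 0.85 at the transition state. The blind forecast that C3-C8 would be further along than S7-C9 at the transition state has the numbers leaning for it: they put C3-C8 ahead, though not by enough on every measure for a firm call. This is an early transition state.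

What does reaching this point cost? The level is ωB97M-V/def2-TZVP//B3LYP-D3(BJ)/def2-SVP in the gas phase and the energies are given in enthalpy, unless something else is named; a barrier is counted from the separated molecules. The calculation finds a barrier in enthalpy above the separated molecules at ωB97M-V/def2-TZVP//B3LYP-D3(BJ)/def2-SVP in the gas phase that comes to 11.4 kcal/mol. The blind forecast of 9.0 kcal/mol for the barrier in enthalpy above the separated molecules at ωB97M-V/def2-TZVP//B3LYP-D3(BJ)/def2-SVP in the gas phase came out 2.4 kcal/mol too low.

Next, what does it take to bend each partner into shape? The 11.1 kcal/mol of electronic energy to distort partner A, the 7.9 kcal/mol of electronic energy to distort partner B and the electronic interaction energy of -13.4 kcal/mol between them add up to the barrier of 5.6 kcal/mol in electronic energy above the separated molecules at B3LYP-D3(BJ)/def2-SVP in the gas phase.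

Which partner gives electrons? The saddle point shows a net charge of 0.01 e on partner A at the transition state and a net charge of -0.01 e on partner B at the transition state. Turning to the frontier orbitals of the separate partners, the gap from the HOMO of partner A to the LUMO of partner B at B3LYP-D3(BJ)/def2-SVP, 7.0 eV, and the gap from the HOMO of partner B to the LUMO of partner A at B3LYP-D3(BJ)/def2-SVP, 7.0 eV, are about the same.

Finally, where does the step end? It closes the ring with a -81.9 kcal/mol reaction energy in enthalpy between the separate, relaxed molecules of the two sides at ωB97M-V/def2-TZVP//B3LYP-D3(BJ)/def2-SVP in the gas phase.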